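Question: how high is the barrier for the addition of `[O-][N+]#CBr` to `C=CC(=O)C=C`, and from which starting point and at which level is it counted?

Read the structures as drawn. In `Br[C:2]#[N+:1][O-:8]`, C2 bears the bromine and is joined to N1, which carries the oxide O8. In `C=CC(=O)[CH:7]=[CH2:5]`, C7 sits next to the carbonyl group, and C5 is the unsubstituted methylene end of the same vinyl group. A second vinyl group stands on the other side of the carbonyl carbon. C2-C5 forms and O8-C7 forms, which gives the ring of `C=CC(=O)[C@@H:7]1[O:8][N:1]=[C:2](Br)[CH2:5]1`. The reacting atoms form a ring of five atoms at the saddle point, where the carbonyl group is s-cis to the reacting C5-C7 double bond.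

The forecaster reasoned that the s-cis shape keeps the vinyl group in conjugation with its carbonyl group while the bonds form. It reasoned that this would improve the orbital match with the other partner. The bromine was expected to perturb the addition only mildly. The forecaster concluded that the climb would lie somewhat under that of an unactivated alkene. For the reaction energy, the forecaster reasoned that two pi bonds would be traded for two sigma bonds, and it thought that the bromine and the remaining enone would change this hardly at all.

A convention comes before any energy: unless something else is named, an energy here is an electronic energy at ωB97M-V/def2-TZVP on geometries from B3LYP-D3(BJ)/def2-SVP in the gas phase, and a barrier is counted from the separated molecules. For this addition the calculation finds a barrier in electronic energy above the separated molecules at ωB97M-V/def2-TZVP//B3LYP-D3(BJ)/def2-SVP in the gas phase that comes to 6.5 kcal/mol. As to the height of the climb, the blind forecast of 12.0 kcal/mol for the barrier in electronic energy above the separated molecules at ωB97M-V/def2-TZVP//B3LYP-D3(BJ)/def2-SVP in the gas phase lies 5.5 kcal/mol over the calculated value. The product side closes the account with a reaction energy in electronic energy between the separate, relaxed molecules of the two sides at ωB97M-V/def2-TZVP//B3LYP-D3(BJ)/def2-SVP in the gas phase that comes to -57.5 kcal/mol. The blind forecast of -41.0 kcal/mol for the reaction energy in electronic energy between the separate, relaxed molecules of the two sides at ωB97M-V/def2-TZVP//B3LYP-D3(BJ)/def2-SVP in the gas phase lies 16.5 kcal/mol over the calculated value.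

Next, the starting point of the count. The two partners form a complex on their way to the saddle point, and this zero yields a barrier in electronic energy above the complex of the two partners at ωB97M-V/def2-TZVP//B3LYP-D3(BJ)/def2-SVP in the gas phase that comes to 11.6 kcal/mol.

Then the level of theory: keeping the structures of the saddle point and of the minima on both sides as B3LYP-D3(BJ)/def2-SVP gave them, the barrier in electronic energy above the separated molecules in the gas phase is 1.7 kcal/mol at B3LYP-D3(BJ)/def2-SVP, -0.4 kcal/mol at B3LYP-D3(BJ)/6-31G(d), 6.3 kcal/mol at ωB97X-D/def2-SVP, 8.3 kcal/mol at ωB97X-D/def2-TZVP and 6.5 kcal/mol at ωB97M-V/def2-TZVP. Set against the level of the geometries, in electronic energy in the gas phase, the change from B3LYP-D3(BJ)/def2-SVP to B3LYP-D3(BJ)/6-31G(d)//B3LYP-D3(BJ)/def2-SVP lowers the barrier, counted from the separated molecules, by 2.0 kcal/mol. With another functional, in electronic energy in the gas phase, the change from B3LYP-D3(BJ)/def2-SVP to ωB97X-D/def2-SVP//B3LYP-D3(BJ)/def2-SVP raises the barrier, counted from the separated molecules, by 4.7 kcal/mol. Finally, in electronic energy in the gas phase, the change from B3LYP-D3(BJ)/def2-SVP to ωB97X-D/def2-TZVP//B3LYP-D3(BJ)/def2-SVP raises the barrier, counted from the separated molecules, by 6.7 kcal/mol.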